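The two reactions are `CC(C)(C)[S@:1](=[O:3])[S:8][CH2:9]c1ccco1>>CC(C)(C)[S:1][OH:3].c1coc([CH:9]=[S:8])c1` and `CCC[CH2:9][S:8][S@:1](C(C)(C)C)=[O:3]>>CCC[CH:9]=[S:8].CC(C)(C)[S:1][OH:3]`. One class holds both reactions shown: taken from left to right as drawn, either one is a syn elimination of a thiosulfinate over five centres, giving a thiocarbonyl compound and a sulfenic acid.

The single change between the two structures is the group on C9: a 2-furyl ring in the 2-furyl member, a propyl chain in the propyl member. On the left-hand side of each reaction stands one molecule, a thiosulfinate, in which S1 carries O3 and a tert-butyl group and is bonded to S8, while S8 is bonded to C9, which bears H9 and the varied group. On the right-hand side stand two molecules: a sulfenic acid, which holds S1, O3 and H9, and a thiocarbonyl compound, which holds C9 and S8. In both members H9-O3 is the new bond, and H9-C9 and S8-S1 are gone. C9-S8 rises to a double bond, and S1-O3 drops to a single bond. The varied group stands directly on C9 on both sides, and C9 is an atom whose bonds change. S8 is next to that group's point of attachment, and S1 and O3 lie further off. On the right-hand side the group belongs to the thiocarbonyl compound, and the sulfenic acid does not carry it.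

The same structures, those optimised at B3LYP-D3(BJ)/def2-SVP, are used at both levels; lower means more negative or less positive, and a lower member is named only where the two differ by more than 1.0 kcal/mol; a reaction energy is, for both members, the difference between the separate, relaxed molecules of the two sides, left-hand side subtracted from right-hand side; neither the kind of energy nor the medium changes: each number is an electronic reaction energy in the gas phase. The 2-furyl member's reaction energy at B3LYP-D3(BJ)/def2-SVP amounts to 11.5 kcal/mol, the propyl member's to 18.3 kcal/mol; the two differ by 6.8 kcal/mol, with the 2-furyl member the lower. At B3LYP-D3(BJ)/def2-TZVP the 2-furyl member shows a reaction energy of 17.4 kcal/mol, the propyl member one of 24.1 kcal/mol; the two differ by 6.7 kcal/mol, with the 2-furyl member the lower. Subtracting the 2-furyl member's reaction energy from the propyl member's gives the energy of a formal exchange: the propyl member's reaction forwards, the 2-furyl member's backwards. From B3LYP-D3(BJ)/def2-SVP to B3LYP-D3(BJ)/def2-TZVP, +5.9 kcal/mol is the shift of the 2-furyl member's reaction energy and +5.8 kcal/mol that of the propyl member's; the difference reads +6.8 kcal/mol at B3LYP-D3(BJ)/def2-SVP and +6.7 kcal/mol at B3LYP-D3(BJ)/def2-TZVP and so changes by 0.1 kcal/mol. For this class the count runs over 64 pairs, which draw on 51 reactions: the median shift of a reaction energy is 7.6 kcal/mol in size, the median change of a difference 0.7 kcal/mol; eight in ten differences change by 1.4 kcal/mol or less; a lower member can be named at B3LYP-D3(BJ)/def2-SVP in 52 pairs: at B3LYP-D3(BJ)/def2-TZVP the same member is lower in 45, the other in none, and the call is too close in 7; that count includes this pair. If the pair is a new one of this class, the difference at B3LYP-D3(BJ)/def2-SVP serves as the estimate at B3LYP-D3(BJ)/def2-TZVP, to within 1.4 kcal/mol eight times out of ten; in 45 of the 52 ranked pairs the lower member stays the same; for a single reaction energy the median shift is 7.6 kcal/mol, two times the difference's 0.7 kcal/mol or more; the counts compare one setting with the other and give no verdict on either level. Carried over unchanged, this pair's difference would be off by 0.1 kcal/mol, within the 1.4 kcal/mol allowed; the ranking is the same both times: the 2-furyl member lies lower at B3LYP-D3(BJ)/def2-SVP and at B3LYP-D3(BJ)/def2-TZVP.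

How often such an estimate holds was counted on some computed cases of the class; for further cases it may hold less often.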